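`C[C@@:7]12CC[C@@H:6]([N:1]=[N:5]1)[N:8]=[N:2]2>>C[C:7]1=[N:5][N:1]=[CH:6]CC1.[N:8]#[N:2]`

`CO[C@H]1C[C@@H:6]2[N:1]=[N:5][C@@:7]1(C)[N:2]=[N:8]2>>CO[C@H]1C[CH:6]=[N:1][N:5]=[C:7]1C.[N:8]#[N:2]`

As drawn, from left to right, either reaction is a retro-Diels-Alder loss of dinitrogen from the bridged adduct of an azine and an alkene or allene.

Same in both: a bicyclic core with bridgeheads C6 and C7, joined by three bridges of two atoms each. C6 is bonded to N1 and N8, C7 to N5 and N2, and C7 carries a methyl group while C6 carries a hydrogen. N1 and N5 form one bridge, drawn with a double bond between them; N2 and N8 form a second, also drawn double; two carbons form the third.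

Bond changes, for both members: C7-N2 and C6-N8 break, and no new link appears between atoms that were apart. In the remaining ring, C7-N5 rises to a double bond, C6-N1 rises to a double bond and N1-N5 drops to a single bond; in the departing bridge, N2-N8 rises to a triple bond.

The one change: the hydrogen member has two methylene groups in the carbon bridge, whereas the methoxy member has a methoxy group in place of a hydrogen on the bridge carbon bonded to C7. That carbon keeps all its bonds, so the group sits next to a reacting atom, C7. A methylene group separates its carbon from C6.

Products: dinitrogen, from N2 and N8, plus a ring of six atoms, four carbons and two adjacent nitrogens, with the methyl group and, in the methoxy member, the methoxy group still in place.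

Both members' barriers are counted from the reactant at its lowest located minimum; the barriers are given in electronic energy, in the gas phase; a gap is called only where it is larger than 1.0 kcal/mol; one set of geometries, from B3LYP-D3(BJ)/def2-SVP, serves both levels. At B3LYP-D3(BJ)/def2-SVP, the hydrogen member has a barrier of 9.8 kcal/mol and the methoxy member one of 8.8 kcal/mol; the gap, 1.0 kcal/mol, is too close to call. At ωB97M-V/def2-TZVP one finds a barrier of 12.9 kcal/mol for the hydrogen member and of 11.8 kcal/mol for the methoxy member: the two lie 1.1 kcal/mol apart, and the methoxy member has the lower barrier. The change from B3LYP-D3(BJ)/def2-SVP to ωB97M-V/def2-TZVP moves the hydrogen member's barrier by +3.1 kcal/mol and the methoxy member's by +3.0 kcal/mol; taken as the methoxy member's barrier less the hydrogen member's, the gap is -1.0 kcal/mol at B3LYP-D3(BJ)/def2-SVP and -1.1 kcal/mol at ωB97M-V/def2-TZVP, a move of 0.1 kcal/mol. Over 416 counted pairs, made of 385 reactions of this class, a single barrier moves by a median of 3.4 kcal/mol, the gap of a pair by a median of 0.2 kcal/mol, signs left aside; eight of ten gaps stay within 0.4 kcal/mol; the order that is called at B3LYP-D3(BJ)/def2-SVP, in 71 pairs, stands at ωB97M-V/def2-TZVP in 56, is turned round in none and is too close to call in 15; this pair is among those counted. Should a further pair of this class come up, the gap at B3LYP-D3(BJ)/def2-SVP carries over to ωB97M-V/def2-TZVP as it is, within 0.4 kcal/mol in eight cases of ten; a single barrier is another matter: its median move, 3.4 kcal/mol, is at least twice the gap's, 0.2 kcal/mol; these numbers are on the change of level alone, not on how true either level is. This pair's own move of the gap, 0.1 kcal/mol, lies within the 0.4 kcal/mol that covers eight cases of ten; and an order that cannot be called at B3LYP-D3(BJ)/def2-SVP is called at ωB97M-V/def2-TZVP: the lower barrier is the methoxy member's.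

How often such an estimate holds was counted on some computed cases of the class; for further cases it may hold less often.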